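The case joins an isopropyl ketene to an aldehyde that carries a carbonate on its side chain, and the drawing comes before anything else: `CC(C)[CH:3]=[C:2]=O.COC(=O)OC[CH:6]=[O:7]>>COC(=O)OC[C@@H:6]1[C@H:3](C(C)C)[C:2](=O)[O:7]1`. In the ketene `CC(C)[CH:3]=[C:2]=O`, C3 carries one hydrogen and the isopropyl group and is joined by a double bond to C2. C2 bears no substituent of its own beyond a terminal oxygen, held by a second double bond. The branching carbon of the isopropyl group is thus bonded directly to a reacting atom. In the aldehyde `COC(=O)OC[CH:6]=[O:7]`, C6 carries one hydrogen, is doubly bonded to O7, and is joined to a methylene group. That methylene holds an oxygen of a methyl carbonate, so the carbonate carbon lies three bonds from C6. The carbonate stands unchanged on both sides of the arrow. The terminal oxygen on C2 carries no label and stays doubly bonded to C2 in the product.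

What must happen can be read from the product `COC(=O)OC[C@H:6]1[O:7][C:2](=O)[C@H:3]1C(C)C`. The product as drawn contains a four-membered ring made of three carbons and one oxygen. Going round that ring from the carbonyl carbon C2, one meets C3 with its isopropyl group, then C6 with the methylene arm, then O7, which closes back on C2. Two bonds form: C3-C6 links the ketene end that bears the isopropyl group to the aldehyde carbon, and C2-O7 links the central ketene carbon to the aldehyde oxygen. No bond breaks as drawn. C3-C2 drops to a single bond, and C6-O7 drops to a single bond. The product is drawn with a defined configuration at C3 and at C6.

Energies are electronic, at B3LYP-D3(BJ)/def2-SVP; the barrier is counted from the complex of the two partners; each number in a solvent rests on single points at the gas-phase geometries and is set against the gas phase; 0.5 kcal/mol or less counts as about the same. For this step the calculation finds a barrier of 24.5 kcal/mol in the gas phase. For acetonitrile, the conductor-like model lowers the barrier by 0.1 kcal/mol; SMD leaves it unchanged to the tenth of a kcal/mol: both count as about the same as in the gas phase. For toluene, the conductor-like model leaves the barrier unchanged to the tenth of a kcal/mol; SMD raises it by 0.2 kcal/mol: both count as about the same as in the gas phase. In the conductor-like model the barrier comes out about the same in acetonitrile and in toluene: 0.1 kcal/mol apart. By charge is meant the IAO charge. The labelled atoms are C2, the central ketene carbon, C3, the ketene carbon bearing the isopropyl group, C6, the aldehyde carbon, and O7, the aldehyde oxygen; C3-C6 and C2-O7 form at them, while C3-C2 and C6-O7 each drop to a single bond. Signs aside, the labelled atoms bear about as much charge at the transition state as at the reactant end of the path. Of every 100 steps computed alike whose labelled atoms bear about as much charge, signs aside, at the transition state, acetonitrile in the conductor-like model lowers the barrier in 46, leaves it about the same in 36 and raises it in 18: this step is one of the 36 with about the same barrier; in SMD acetonitrile leaves this step's barrier about the same.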